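`Cl/[CH:5]=[CH:9]/[CH:2]=[CH2:1].Fc1ccc(C[CH:7]=[O:8])cc1`

Two bonds have to be made here, C1-C7 and C5-O8, and this is the reaction as drawn: `Cl/[CH:5]=[CH:9]/[CH:2]=[CH2:1].Fc1ccc(C[CH:7]=[O:8])cc1>>Fc1ccc(C[C@H:7]2[CH2:1][CH:2]=[CH:9][C@H:5](Cl)[O:8]2)cc1`. The step drawn here, read from left to right, is a hetero-Diels-Alder reaction of a diene with a heterodienophile.

Let us read the structures together. In `[CH2:1]=[CH:2]/[CH:9]=[CH:5]/Cl`, C1 is the methylene end of the chain and C5 is the other end, the carbon that carries the chlorine. In `[O:8]=[CH:7]Cc1ccc(F)cc1`, C7 and O8 are the carbon and the oxygen of the aldehyde group, and a methylene links C7 to the fluorinated ring. What else has to change? C7-O8 drops to a single bond. C1-C2 and C9-C5 each drop to a single bond, and C2-C9 rises to a double bond. Where does that leave you? With `Fc1ccc(C[C@H:7]2[CH2:1][CH:2]=[CH:9][C@H:5](Cl)[O:8]2)cc1`, a six-membered ring of O8, C5, C9, C2, C1 and C7, with the chlorine on C5 and the arm bearing the fluorinated ring on C7.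

Between those two ends stands a saddle point. There the reacting atoms form a ring of six atoms, and its shape is exo. That saddle point and the minima on both sides were optimised at B3LYP-D3(BJ)/def2-SVP. Every other level you meet today is a single point on those structures. Two questions stand open. How high is the barrier at this one saddle point? And how far does that number differ from level to level?

Energies are given in electronic energy at B3LYP-D3(BJ)/def2-SVP in the gas phase and a barrier is counted from the separated molecules, unless something else is named. For the geometry's own level, write down a barrier that comes to 17.1 kcal/mol in electronic energy above the separated molecules at B3LYP-D3(BJ)/def2-SVP in the gas phase. Next on your list stands a barrier that comes to 27.4 kcal/mol in electronic energy above the separated molecules at B3LYP/6-31G(d)//B3LYP-D3(BJ)/def2-SVP in the gas phase. Keep going with a barrier that comes to 21.8 kcal/mol in electronic energy above the separated molecules at B3LYP-D3(BJ)/def2-TZVP//B3LYP-D3(BJ)/def2-SVP in the gas phase. The list continues with a barrier that comes to 18.5 kcal/mol in electronic energy above the separated molecules at PBE0-D3(BJ)/def2-TZVP//B3LYP-D3(BJ)/def2-SVP in the gas phase. Beside it you set a barrier that comes to 21.5 kcal/mol in electronic energy above the separated molecules at M06-2X/6-311+G(d,p)//B3LYP-D3(BJ)/def2-SVP in the gas phase. The closing entry is a barrier that comes to 23.1 kcal/mol in electronic energy above the separated molecules at ωB97M-V/def2-TZVP//B3LYP-D3(BJ)/def2-SVP in the gas phase.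

What about the two ends of the step? Take the levels in the same order. The geometry's own level carries a reaction energy of -34.0 kcal/mol in electronic energy between the separate, relaxed molecules of the two sides at B3LYP-D3(BJ)/def2-SVP in the gas phase. Next you have a reaction energy of -26.1 kcal/mol in electronic energy between the separate, relaxed molecules of the two sides at B3LYP/6-31G(d)//B3LYP-D3(BJ)/def2-SVP in the gas phase. Then comes a reaction energy of -26.2 kcal/mol in electronic energy between the separate, relaxed molecules of the two sides at B3LYP-D3(BJ)/def2-TZVP//B3LYP-D3(BJ)/def2-SVP in the gas phase. The list continues with a reaction energy of -35.4 kcal/mol in electronic energy between the separate, relaxed molecules of the two sides at PBE0-D3(BJ)/def2-TZVP//B3LYP-D3(BJ)/def2-SVP in the gas phase. After that stands a reaction energy of -35.4 kcal/mol in electronic energy between the separate, relaxed molecules of the two sides at M06-2X/6-311+G(d,p)//B3LYP-D3(BJ)/def2-SVP in the gas phase. The closing entry is a reaction energy of -33.5 kcal/mol in electronic energy between the separate, relaxed molecules of the two sides at ωB97M-V/def2-TZVP//B3LYP-D3(BJ)/def2-SVP in the gas phase.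

Now go back to the barriers and put each one against the geometry's own level, entry by entry. What does your second entry give? From B3LYP-D3(BJ)/def2-SVP to B3LYP/6-31G(d)//B3LYP-D3(BJ)/def2-SVP the barrier, counted from the separated molecules, rises by 10.3 kcal/mol; both barriers are in electronic energy in the gas phase. And the third? From B3LYP-D3(BJ)/def2-SVP to B3LYP-D3(BJ)/def2-TZVP//B3LYP-D3(BJ)/def2-SVP the barrier, counted from the separated molecules, rises by 4.7 kcal/mol; both barriers are in electronic energy in the gas phase. Set the next entry beside the same reference, and from B3LYP-D3(BJ)/def2-SVP to PBE0-D3(BJ)/def2-TZVP//B3LYP-D3(BJ)/def2-SVP the barrier, counted from the separated molecules, rises by 1.4 kcal/mol; both barriers are in electronic energy in the gas phase. Do that once again, and from B3LYP-D3(BJ)/def2-SVP to M06-2X/6-311+G(d,p)//B3LYP-D3(BJ)/def2-SVP the barrier, counted from the separated molecules, rises by 4.4 kcal/mol; both barriers are in electronic energy in the gas phase. For the closing entry, from B3LYP-D3(BJ)/def2-SVP to ωB97M-V/def2-TZVP//B3LYP-D3(BJ)/def2-SVP the barrier, counted from the separated molecules, rises by 6.0 kcal/mol; both barriers are in electronic energy in the gas phase.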